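How much of this step can be worked out from the structures alone, and how close does that come to the calculation?

Let us begin with what the forecaster could see, and what not. It saw the drawn reaction, `C[CH:5]=[N+:1]=[N-:3].C[C:8]#[C:4]C>>C[C@@H:5]1[N:1]=[N:3][C:4](C)=[C:8]1C`, together with the bonds that change, the level and the medium. Every number of the calculation stayed hidden from it.

The step drawn here, read from left to right, is a 1,3-dipolar cycloaddition of a diazo compound to an alkyne.

Partner A is `C[CH:5]=[N+:1]=[N-:3]`, which bears N1, N3 and C5, and partner B is `C[C:8]#[C:4]C`, which bears C4 and C8.

Now follow the atoms through the drawing. Two bonds form: C5-C8 joins the carbon end of partner A to one alkyne carbon, and N3-C4 joins the terminal nitrogen to the other alkyne carbon, so a ring of five atoms closes. C5-N1 drops to a single bond, and C8-C4 drops to a double bond. A methyl group sits on C5, and one more sits on each alkyne carbon.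

From there the forecaster began to reason. The forecaster reasoned that the methyl group on C5 would raise its donor ability. The forecaster thought that the two methyl groups on the alkyne would make partner B electron-rich, and it reasoned that the electronic match would be poor. The forecaster judged that the symmetric alkyne would leave neither end strongly activated. The forecaster concluded that the barrier should be higher than with an electron-poor partner.

The forecaster argued that the carbon of partner A should be the stronger donor. C5-C8 should then be the shorter of the two forming bonds at the transition state, with N3-C4 lagging. The forecaster reasoned that turning two pi bonds into two sigma bonds should make the step strongly exothermic, and it concluded that the transition state should be early.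

Keep those expectations in mind as we turn to the calculation. The first question is what kind of path links the two ends. The path has a single stage, and the saddle point on it has a single imaginary frequency of 456i cm-1. Look at the motion in that mode: C5-C8 makes up 62% of the stretching of the two forming bonds in the imaginary mode, and N3-C4 makes up 38% of the stretching of the two forming bonds in the imaginary mode.

How high is that saddle point? What follows is electronic energy at ωB97M-V/def2-TZVP on geometries from B3LYP-D3(BJ)/def2-SVP in the gas phase, with each barrier counted from the complex of the two partners, wherever nothing else is named. The calculation gives a 21.3 kcal/mol barrier at ωB97M-V/def2-TZVP//B3LYP-D3(BJ)/def2-SVP in the gas phase, in electronic energy, above the complex of the two partners. The blind forecast of 16.0 kcal/mol for the barrier in electronic energy above the complex of the two partners at ωB97M-V/def2-TZVP//B3LYP-D3(BJ)/def2-SVP in the gas phase proved 5.3 kcal/mol too low. Across the whole step it arrives at a reaction energy of -54.7 kcal/mol at ωB97M-V/def2-TZVP//B3LYP-D3(BJ)/def2-SVP in the gas phase, in electronic energy, between the minima at the two ends of the path.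

Next, take the two distances one at a time. The optimised structure has C5-C8 at 2.28 Å at the transition state. The forecast of 2.20 Å for C5-C8 proved 0.08 Å too short, which counts as a hit. For the other new bond it has N3-C4 at 2.33 Å. The forecast of 2.45 Å for N3-C4 proved 0.12 Å too long, which counts as a hit. In the finished ring the same two bonds stand at C5-C8 at 1.50 Å at the product end of the path and N3-C4 at 1.44 Å.

What about the orbitals of the two partners? In the computed energies, the gap from the HOMO of partner B to the LUMO of partner A at B3LYP-D3(BJ)/def2-SVP, 5.6 eV, is smaller than the gap from the HOMO of partner A to the LUMO of partner B at B3LYP-D3(BJ)/def2-SVP, 7.2 eV.

For the electrons we need two more quantities. Bond orders are Wiberg bond orders in the IAO basis and charges are IAO charges, at B3LYP-D3(BJ)/def2-SVP. Between the reacting atoms, the saddle point has a bond order of 0.29 for C5-C8 at the transition state and a bond order of 0.24 for N3-C4. Among the bonds already present, it has a bond order of 1.31 for C5-N1, a bond order of 2.50 for C8-C4 and a bond order of 2.27 for N1-N3. Charge moves between the partners as well: partner A has given up 0.08 e of charge at the transition state, and partner B has taken up 0.08 e of charge at the transition state.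

So how far have the new bonds come? C5-C8 has covered 29% of the way to its product bond order at the transition state, and N3-C4 has covered 22% of the way to its product bond order. The two forming bonds have made 26% of their change in bond order on average, with a synchronicity of 0.88 at the transition state. The blind forecast that the transition state would be early holds: this is an early transition state.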